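Look at the ring of `CCO[C:9]1=[CH:2][N:6](C)[C:1](=[O:7])[C:8]1=O` and read off what sits on each atom. The ring has five atoms. C1 carries the carbonyl oxygen O7 and stands between N6 and C8. N6 bears a methyl group, and C8 bears a carbonyl oxygen of its own. Next to C8 you find C9, which carries the ethoxy group and is double-bonded to C2. C2 bears one hydrogen and closes the ring through its bond to N6.

Now write out the whole step: `CCO[C:9]1=[CH:2][N:6](C)[C:1](=[O:7])[C:8]1=O>>CCO[C:9](/[CH:2]=[N:6]/C)=[C:8]=O.[C-:1]#[O+:7]`. The step drawn here, read from left to right, is a loss of carbon monoxide from a pyrrole-2,3-dione to an imidoylketene. Two bonds break, N6-C1 and C1-C8, so C1 leaves with O7 as carbon monoxide. In the drawn product, N6-C2 rises to a double bond, C9-C2 drops to a single bond, C8-C9 rises to a double bond, and C1-O7 rises to a triple bond.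

What would you expect from the structures alone? The forecaster reasoned that C1-C8 should go first because it joined two carbonyl carbons. It reasoned that N6-C1 should resist as an amide bond until the lone pair on N6 moved toward C2. The forecaster expected a path in two stages: C1-C8 would stretch and N6-C1 would release afterwards. The forecaster expected a late transition state because a strong amide bond had to break. The forecaster guessed a figure for the barrier and expected the ethoxy group to keep it from going higher.

Now follow the path itself. The level is B3LYP-D3(BJ)/def2-SVP in the gas phase and the energies are given in electronic energy, unless something else is named; a barrier is counted from the minimum at the reactant end of the path. By bond order is meant the Wiberg bond order in the IAO basis, by charge the IAO charge. Keep your eye on C1 and its two ring bonds. 25% into the stretch of the path in which the bonds change, the electronic energy at B3LYP-D3(BJ)/def2-SVP in the gas phase stands at 31.4 kcal/mol above the minimum at the reactant end of the path; N6-C1 is 1.68 Å long (bond order 0.77), C1-C8 is 1.82 Å long (0.69).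

Where does the transition state lie? The transition state comes at 61% of the stretch of the path in which the bonds change. The blind forecast that the transition state would be late holds: judged by how far the bond changes have come at the transition state, 76% on average (under 40% early, over 60% late), the transition state is late; the per cent of the stretch says where it lies on the way, which is another measure.

How high does it stand? The calculation gives a barrier in electronic energy above the minimum at the reactant end of the path at ωB97M-V/def2-TZVP//B3LYP-D3(BJ)/def2-SVP in the gas phase that comes to 45.5 kcal/mol. The path itself carries a barrier in electronic energy above the minimum at the reactant end of the path at B3LYP-D3(BJ)/def2-SVP in the gas phase that comes to 48.2 kcal/mol. The blind forecast of 38.0 kcal/mol for the barrier in electronic energy above the minimum at the reactant end of the path at B3LYP-D3(BJ)/def2-SVP in the gas phase came out 10.2 kcal/mol too low.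

Do the two bonds at C1 change together or one after the other? The blind forecast that C1-C8 would change before N6-C1 along the path stays open: the calculation does not settle it.

Now the shape of the path. The forecast that the path would run in two stages does not hold: the path runs in one stage.

Look again at N6-C1 and C1-C8. 98% into the stretch of the path in which the bonds change, the electronic energy at B3LYP-D3(BJ)/def2-SVP in the gas phase stands at 45.7 kcal/mol above the minimum at the reactant end of the path; N6-C1 is 2.57 Å long (bond order 0.10), C1-C8 is 2.74 Å long (0.05). The point at 98% of that stretch is not the path's end: its energy stands 4.1 kcal/mol above the minimum at the product end of the path. The step as a whole has a reaction energy in electronic energy between the minima at the two ends of the path at B3LYP-D3(BJ)/def2-SVP in the gas phase that comes to 41.6 kcal/mol. On the same geometries the more reliable ωB97M-V/def2-TZVP gives this step a reaction energy of +32.5 kcal/mol.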